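`CC(C)[C:4]#[N+:6][O-:9].COC[C:8]#[N:2]`

C4-N2 and O9-C8 are the two bonds that have to be made in `CC(C)[C:4]#[N+:6][O-:9].COC[C:8]#[N:2]>>COC[c:8]1[o:9][n:6][c:4](C(C)C)[n:2]1`. Every atom of the two reactants stays in the product. In `CC(C)[C:4]#[N+:6][O-:9]`, C4 carries the isopropyl group and is triple-bonded to N6, and N6 carries O9. In `COC[C:8]#[N:2]`, C8 carries the methoxymethyl group and is triple-bonded to N2. C4-N2 closes one side of the new ring and O9-C8 closes the other, and `COC[c:8]1[o:9][n:6][c:4](C(C)C)[n:2]1` holds a five-membered ring of O9, N6, C4, N2 and C8. C4-N6 and N2-C8, triple in the reactants, are ring bonds in the product.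

As drawn, from left to right, this step is a 1,3-dipolar cycloaddition of a nitrile oxide to a cyano group.

At the saddle point the reacting atoms form a ring of five atoms. That saddle point and the minima on both sides were optimised at B3LYP-D3(BJ)/def2-SVP, and every other level in this account is a single point on those structures. How high is the barrier at the level of the structures themselves, and what is the reaction energy? How far do these two numbers differ from level to level?

The level is B3LYP-D3(BJ)/def2-SVP in the gas phase, the energies are given in electronic energy and a barrier is counted from the separated molecules, unless something else is named. For the level of the optimisation, the step has a barrier that comes to 6.9 kcal/mol above the separated molecules, in electronic energy at B3LYP-D3(BJ)/def2-SVP in the gas phase. The two ends of the path are separated by a -56.6 kcal/mol reaction energy between the separate, relaxed molecules of the two sides, in electronic energy at B3LYP-D3(BJ)/def2-SVP in the gas phase.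

What numbers come with M06-2X/6-311+G(d,p)? Single-point energies yield a barrier that comes to 11.6 kcal/mol above the separated molecules, in electronic energy at M06-2X/6-311+G(d,p)//B3LYP-D3(BJ)/def2-SVP in the gas phase. For the two ends, the calculation has a -56.6 kcal/mol reaction energy between the separate, relaxed molecules of the two sides, in electronic energy at M06-2X/6-311+G(d,p)//B3LYP-D3(BJ)/def2-SVP in the gas phase. Set against B3LYP-D3(BJ)/def2-SVP, M06-2X/6-311+G(d,p)//B3LYP-D3(BJ)/def2-SVP raises the barrier, counted from the separated molecules, by 4.7 kcal/mol; both barriers are in electronic energy in the gas phase.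

Now the basis set changes. What stands at M06-2X/def2-TZVP? This single point brings a barrier that comes to 13.1 kcal/mol above the separated molecules, in electronic energy at M06-2X/def2-TZVP//B3LYP-D3(BJ)/def2-SVP in the gas phase. The overall step comes with a -55.4 kcal/mol reaction energy between the separate, relaxed molecules of the two sides, in electronic energy at M06-2X/def2-TZVP//B3LYP-D3(BJ)/def2-SVP in the gas phase. Set against B3LYP-D3(BJ)/def2-SVP, M06-2X/def2-TZVP//B3LYP-D3(BJ)/def2-SVP raises the barrier, counted from the separated molecules, by 6.2 kcal/mol; both barriers are in electronic energy in the gas phase.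

Which numbers belong to ωB97X-D/6-311+G(d,p)? The saddle point there lies at the end of a barrier that comes to 11.7 kcal/mol above the separated molecules, in electronic energy at ωB97X-D/6-311+G(d,p)//B3LYP-D3(BJ)/def2-SVP in the gas phase. The whole step shows a -57.2 kcal/mol reaction energy between the separate, relaxed molecules of the two sides, in electronic energy at ωB97X-D/6-311+G(d,p)//B3LYP-D3(BJ)/def2-SVP in the gas phase. Set against B3LYP-D3(BJ)/def2-SVP, ωB97X-D/6-311+G(d,p)//B3LYP-D3(BJ)/def2-SVP raises the barrier, counted from the separated molecules, by 4.8 kcal/mol; both barriers are in electronic energy in the gas phase.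

And at ωB97X-D/def2-TZVP? The same structures carry a barrier that comes to 13.2 kcal/mol above the separated molecules, in electronic energy at ωB97X-D/def2-TZVP//B3LYP-D3(BJ)/def2-SVP in the gas phase. The two sides stand apart by a -56.7 kcal/mol reaction energy between the separate, relaxed molecules of the two sides, in electronic energy at ωB97X-D/def2-TZVP//B3LYP-D3(BJ)/def2-SVP in the gas phase. Set against B3LYP-D3(BJ)/def2-SVP, ωB97X-D/def2-TZVP//B3LYP-D3(BJ)/def2-SVP raises the barrier, counted from the separated molecules, by 6.3 kcal/mol; both barriers are in electronic energy in the gas phase.

One level remains, PBE0-D3(BJ)/def2-TZVP. What does it give for this saddle point? Here the step has a barrier that comes to 9.0 kcal/mol above the separated molecules, in electronic energy at PBE0-D3(BJ)/def2-TZVP//B3LYP-D3(BJ)/def2-SVP in the gas phase. The ring closure comes with a -60.2 kcal/mol reaction energy between the separate, relaxed molecules of the two sides, in electronic energy at PBE0-D3(BJ)/def2-TZVP//B3LYP-D3(BJ)/def2-SVP in the gas phase. Set against B3LYP-D3(BJ)/def2-SVP, PBE0-D3(BJ)/def2-TZVP//B3LYP-D3(BJ)/def2-SVP raises the barrier, counted from the separated molecules, by 2.1 kcal/mol; both barriers are in electronic energy in the gas phase.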